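Which bonds have to be made and broken in `FC(F)c1cccc[c:6]1[N+:7]#[C-:3]>>FC(F)c1cccc[c:6]1[C:3]#[N:7]`?

The step drawn here, read from left to right, is a rearrangement of an isocyanide to a nitrile.

C6-C3 is the new bond on the product side, and C6-N7 is gone from it.

What is the molecule on the left? It is a benzene ring with two substituents on neighbouring ring carbons. C6 carries the isocyano group through N7, and N7 is triply bonded to the terminal carbon C3. N7 bears a formal positive charge, and C3 bears a formal negative charge.

What is the molecule on the right? It is a nitrile on the benzene ring. C6 now carries the cyano group through C3, C3 is triply bonded to N7, and N7 is the terminal atom. Neither C3 nor N7 bears a formal charge here.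

What sits at the reacting atoms? C6 is a ring carbon with two ring neighbours. One neighbour bears the difluoromethyl group, whose carbon holds two fluorines and one hydrogen, and the other neighbour bears a hydrogen. C3 and N7 hold no hydrogen on either side.

Each reaction energy is taken between the reactant and the product, each at its lowest located minimum; one set of geometries, optimised at B3LYP-D3(BJ)/def2-SVP, serves both levels; all energies are electronic energies in the gas phase. For this step the calculation gives a reaction energy of -19.0 kcal/mol at B3LYP-D3(BJ)/def2-SVP and of -20.7 kcal/mol at B3LYP-D3(BJ)/def2-TZVP: the reaction energy shifts by -1.7 kcal/mol. Over 192 counted steps of this class, the same change of level shifts the reaction energy by -1.6 kcal/mol in the median, by -1.7 kcal/mol to -1.3 kcal/mol in eight of ten; this step, one of those counted, lies at the lower end of that span. Given a further step of the class, take 1.6 kcal/mol off its reaction energy at B3LYP-D3(BJ)/def2-SVP to estimate the one at B3LYP-D3(BJ)/def2-TZVP, give or take 0.3 kcal/mol, as far as that span reaches from the median; the margin tells how well the one level can stand in for the other in this class, not how accurate either is. Applied to this step, the rule turns -19.0 kcal/mol into -20.6 kcal/mol (less 1.6 kcal/mol), against -20.7 kcal/mol at B3LYP-D3(BJ)/def2-TZVP, 0.1 kcal/mol away, inside the margin.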